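`CC(=O)c1ccc([C:10]2=[C:4](Cl)[C:3](=[O:6])[C:5](=[O:1])[O:7]2)cc1`

B: If the group on C10 of this ring changes from 4-acetylphenyl to difluoromethyl, what happens to the barrier for expelling C5 and O1 as carbon monoxide?

A: Begin with the two reactions. The 4-acetylphenyl member is `CC(=O)c1ccc([C:10]2=[C:4](Cl)[C:3](=[O:6])[C:5](=[O:1])[O:7]2)cc1>>CC(=O)c1ccc([C:10]([C:4](Cl)=[C:3]=[O:6])=[O:7])cc1.[C-:5]#[O+:1]`, and the difluoromethyl member is `FC(F)[C:10]1=[C:4](Cl)[C:3](=[O:6])[C:5](=[O:1])[O:7]1>>[O+:1]#[C-:5].FC(F)[C:10](=[O:7])[C:4](Cl)=[C:3]=[O:6]`. The ring has five atoms: O7, C5, C3, C4 and C10. The two reactions differ only in the group on C10.

B: Where does that group stand relative to the atoms that react?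

A: Two bonds break, O7-C5 and C5-C3, and C5 leaves the ring with O1. C10 loses neither of its ring neighbours, yet its bonds change: O7-C10 rises to a double bond and C4-C10 drops to a single bond. C3-C4 rises to a double bond on the far side of the ring, and C5-O1 rises to a triple bond. The group therefore stands on an atom that keeps its neighbours, directly next to O7, which loses a bond.

B: Then the open questions are these. Does the barrier move at all, and by how much? Does the change reach O7-C5, the bond nearest the group, or does it reach C5-C3 across the ring? Does anything happen at C5, the atom that carries both breaking bonds?

A: Energies come first, and for those, barriers are counted from the reactant at its lowest located minimum; unless something else is named they are given in electronic energy, in the gas phase, at ωB97M-V/def2-TZVP//B3LYP-D3(BJ)/def2-SVP. In the calculation, from the 4-acetylphenyl member to the difluoromethyl member the barrier in electronic energy above the reactant at its lowest located minimum at ωB97M-V/def2-TZVP//B3LYP-D3(BJ)/def2-SVP in the gas phase goes down by 3.9 kcal/mol, from 32.6 kcal/mol to 28.7 kcal/mol.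

B: Now the two transition states, bond by bond. Start with O7-C5, the breaking bond beside C10.

A: For what comes now, bond orders are Wiberg bond orders in the IAO basis and charges are IAO charges, at B3LYP-D3(BJ)/def2-SVP. At O7 and nearby atoms the finding is this: the two members are about the same in the O7-C5 distance, the charge on O7 and the charge on C3, all at the transition state.

B: And the second breaking bond, on the other side of C5?

A: Here the optimised structures part: C5-C3 at the transition state of the difluoromethyl member, 2.07 Å, is shorter than that bond at the transition state of the 4-acetylphenyl member, 2.15 Å.

B: Within each member, which of the two breaking bonds has come further?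

A: At the transition state of the 4-acetylphenyl member, C5-C3 is less advanced than O7-C5, and O7-C5 is further along than C5-C3 at the transition state of the difluoromethyl member. Along the path as a whole, the transition state is late in both members.

B: What about the atom being expelled?

A: At C5 itself, The charge on C5 at the transition state of the 4-acetylphenyl member, 0.26 e, is more negative than that at the transition state of the difluoromethyl member, 0.29 e.

B: Where does each step end, once carbon monoxide and the open chain have separated?

A: By the calculation, the reaction energy in electronic energy between the separate, relaxed molecules of the two sides at ωB97M-V/def2-TZVP//B3LYP-D3(BJ)/def2-SVP in the gas phase for the difluoromethyl member, 14.2 kcal/mol, is lower than that for the 4-acetylphenyl member, 20.1 kcal/mol.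

B: And the same two barriers at the level of the geometries?

A: The barrier in electronic energy above the reactant at its lowest located minimum at B3LYP-D3(BJ)/def2-SVP in the gas phase for the 4-acetylphenyl member, 35.0 kcal/mol, is higher than that for the difluoromethyl member, 28.6 kcal/mol.

B: Does the C5-C3 distance at the transition state go along with the barrier in this pair?

A: In this pair the lower barrier in electronic energy above the reactant at its lowest located minimum at ωB97M-V/def2-TZVP//B3LYP-D3(BJ)/def2-SVP in the gas phase goes with the shorter C5-C3 distance at the transition state.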